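`N[C:1](N)=[NH:9].C[CH2:8][OH:6]`

Two bonds have to be made and two broken. C1-H8 forms and N9-H6 forms, while H8-C8 breaks and H6-O6 breaks. The whole change is written `N[C:1](N)=[NH:9].C[CH2:8][OH:6]>>C[CH:8]=[O:6].N[CH:1](N)[NH2:9]`. In the alcohol `C[CH2:8][OH:6]` both hydrogens that move stand on neighbouring atoms: H8 on the carbon C8, H6 on the oxygen O6. In `N[C:1](N)=[NH:9]` the two atoms that receive them, C1 and N9, are joined by a double bond. As H8 and H6 leave, C8-O6 rises to a double bond, which gives `C[CH:8]=[O:6]`. As they arrive, C1-N9 drops to a single bond, which gives `N[CH:1](N)[NH2:9]`. At the saddle point the reacting atoms C1, H8, C8, O6, H6 and N9 form a ring of six atoms. The saddle point and the minima on both sides were optimised at B3LYP-D3(BJ)/def2-SVP, and every other level is a single point on those geometries.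

How high is the barrier of this double hydrogen transfer, and how much does the number move when the level changes? For the convention, barriers are counted from the separated molecules; unless something else is named they are given in electronic energy, in the gas phase, at B3LYP-D3(BJ)/def2-SVP. At the geometry's own level the calculation gives a barrier of 28.7 kcal/mol in electronic energy above the separated molecules at B3LYP-D3(BJ)/def2-SVP in the gas phase. The products lie at a reaction energy of 9.0 kcal/mol in electronic energy between the separate, relaxed molecules of the two sides at B3LYP-D3(BJ)/def2-SVP in the gas phase.

The same functional with its dispersion term left out comes next, in the same basis set. Here the calculation gives a barrier of 34.0 kcal/mol in electronic energy above the separated molecules at B3LYP/def2-SVP//B3LYP-D3(BJ)/def2-SVP in the gas phase. Measured against the starting value, going from B3LYP-D3(BJ)/def2-SVP to B3LYP/def2-SVP//B3LYP-D3(BJ)/def2-SVP, in electronic energy in the gas phase, raises the barrier, counted from the separated molecules, by 5.3 kcal/mol. The calculation then gives a reaction energy of 9.3 kcal/mol in electronic energy between the separate, relaxed molecules of the two sides at B3LYP/def2-SVP//B3LYP-D3(BJ)/def2-SVP in the gas phase.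

What do the two other functionals, both in the triple-zeta basis set, make of the same step? For one of them the calculation gives a barrier of 39.9 kcal/mol in electronic energy above the separated molecules at M06-2X/def2-TZVP//B3LYP-D3(BJ)/def2-SVP in the gas phase. As for the shift, going from B3LYP-D3(BJ)/def2-SVP to M06-2X/def2-TZVP//B3LYP-D3(BJ)/def2-SVP, in electronic energy in the gas phase, raises the barrier, counted from the separated molecules, by 11.2 kcal/mol. With it comes a reaction energy of 10.0 kcal/mol in electronic energy between the separate, relaxed molecules of the two sides at M06-2X/def2-TZVP//B3LYP-D3(BJ)/def2-SVP in the gas phase. For the other the calculation gives a barrier of 39.1 kcal/mol in electronic energy above the separated molecules at ωB97M-V/def2-TZVP//B3LYP-D3(BJ)/def2-SVP in the gas phase, along with a reaction energy of 8.6 kcal/mol in electronic energy between the separate, relaxed molecules of the two sides at ωB97M-V/def2-TZVP//B3LYP-D3(BJ)/def2-SVP in the gas phase. As for its shift, going from B3LYP-D3(BJ)/def2-SVP to ωB97M-V/def2-TZVP//B3LYP-D3(BJ)/def2-SVP, in electronic energy in the gas phase, raises the barrier, counted from the separated molecules, by 10.4 kcal/mol.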